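Look at the two molecules with me and note what sits on the atoms that will react. The azide `Fc1ccc([N:2]=[N+:1]=[N-:5])cc1` is a chain of three nitrogens: N2 carries the fluorophenyl ring, N1 stands in the middle with the formal positive charge, and N5 is the free end with the formal negative charge. The alkene `C[C:3](C)=[CH2:7]` has two unlike ends as well: C3 bears both methyl groups, and C7 is a plain methylene end.

Which ways can these ends meet? There are two. On the substituted carbon at terminal nitrogen path, N5-C3 and N2-C7 are the new bonds, and the product is `C[C:3]1(C)[CH2:7][N:2](c2ccc(F)cc2)[N:1]=[N:5]1`. On the substituted carbon at substituted nitrogen path, N2-C3 and N5-C7 are the new bonds, and the product is `C[C:3]1(C)[CH2:7][N:5]=[N:1][N:2]1c1ccc(F)cc1`. Either way a ring of five atoms closes, and the alkene double bond between C3 and C7 drops to a single bond, as does the azide double bond between N1 and N2.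

What would you guess from the drawings alone? The forecaster reasoned that the azide would take up electron density and that the alkene would supply it. It reasoned that the two methyl groups should push density toward C7, and that C3 should be the carbon able to carry positive charge. On the azide, the forecaster pictured N5 as the electrophilic end and N2 as the nitrogen with lone-pair character. Pairing C7 with N5 would then be the matched arrangement, and the other pairing would be mismatched. The forecaster thought that the closeness of the dimethyl carbon to the aryl-bearing nitrogen would count only in part. The forecaster expected that the substituted carbon at substituted nitrogen path would have the lower barrier.

Before any energy, the convention: barriers are counted from the separated molecules; unless something else is named they are given in electronic energy, in the gas phase, at ωB97M-V/def2-TZVP//B3LYP-D3(BJ)/def2-SVP. On the ordering, the blind forecast that the substituted carbon at substituted nitrogen path would have the lower barrier holds: the barrier in electronic energy above the separated molecules at ωB97M-V/def2-TZVP//B3LYP-D3(BJ)/def2-SVP in the gas phase on the substituted carbon at terminal nitrogen path, 21.4 kcal/mol, is higher than that on the substituted carbon at substituted nitrogen path, 19.9 kcal/mol. The blind forecast of 2.5 kcal/mol for the gap by which the substituted carbon at substituted nitrogen path would lie below the other, both barriers taken in electronic energy above the separated molecules at ωB97M-V/def2-TZVP//B3LYP-D3(BJ)/def2-SVP in the gas phase, came out 1.0 kcal/mol too large, which counts as a hit.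

Now follow each path to its saddle point. You need one definition: the bond orders are of Wiberg's kind, in the IAO basis, at B3LYP-D3(BJ)/def2-SVP. On the substituted carbon at terminal nitrogen path, the optimised structure shows 2.18 Å for N2-C7 and 2.14 Å for N5-C3 at the transition state of the substituted carbon at terminal nitrogen path. How far have these bonds come? N2-C7 stands at 32% of its change in bond order, and N5-C3 stands at 36% of its change in bond order. Turn to the substituted carbon at substituted nitrogen path, where the calculation finds that N5-C7 at the transition state of the substituted carbon at substituted nitrogen path, 2.07 Å, is shorter than N2-C3, 2.26 Å. In bond order, N2-C3 stands at 28% of its change in bond order at the transition state of the substituted carbon at substituted nitrogen path, while N5-C7 stands at 41% of its change in bond order. Where on the way from reactants to products do these saddle points lie? The transition state is early in both paths.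

What about the product side? Here the reaction energy in electronic energy between the separate, relaxed molecules of the two sides at ωB97M-V/def2-TZVP//B3LYP-D3(BJ)/def2-SVP in the gas phase on the substituted carbon at terminal nitrogen path, -31.6 kcal/mol, is lower than that on the substituted carbon at substituted nitrogen path, -29.2 kcal/mol. And does the geometry's own level give the same order of barriers? There the barrier in electronic energy above the separated molecules at B3LYP-D3(BJ)/def2-SVP in the gas phase on the substituted carbon at substituted nitrogen path, 13.4 kcal/mol, is lower than that on the substituted carbon at terminal nitrogen path, 15.1 kcal/mol.

Back to the barriers from the common zero: the barrier in electronic energy above the separated molecules at ωB97M-V/def2-TZVP//B3LYP-D3(BJ)/def2-SVP in the gas phase of the substituted carbon at substituted nitrogen path lies 1.5 kcal/mol below that of the substituted carbon at terminal nitrogen path. The verdict of the calculation is that the substituted carbon at substituted nitrogen path is favoured over the substituted carbon at terminal nitrogen path, of the paths computed.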